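Question: for the ring closure `CC(=O)[N-:2][N+:7](C)=[CH2:9].C[C:8]#[C:5]C(F)(F)F>>CC(=O)[N:2]1[N:7](C)[CH2:9][C:5](C(F)(F)F)=[C:8]1C`, how high is the barrier at each of the levels applied to it, and how far does each number stand from that of the level at which the structures were found?

Start with what the drawn structures show. In `CC(=O)[N-:2][N+:7](C)=[CH2:9]` the atom N2 carries a formal negative charge and is bonded to an acetyl group on one side and to N7 on the other. N7 carries a formal positive charge, a methyl group, and a double bond to the methylene carbon C9. In `C[C:8]#[C:5]C(F)(F)F` the two carbons of the triple bond differ in their substituents: C8 bears a methyl group and C5 bears the trifluoromethyl group. The product `CC(=O)[N:2]1[N:7](C)[CH2:9][C:5](C(F)(F)F)=[C:8]1C` is a five-membered ring built from N2, N7, C9, C5 and C8. To reach it, C9-C5 forms and N2-C8 forms. C9-N7 drops to a single bond, and both formal charges are gone in the product. C5-C8 is drawn triple in the alkyne and double in the ring. In the product the methyl-bearing carbon sits next to the acylated nitrogen, and the carbon with the trifluoromethyl group sits next to the methylene carbon.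

The saddle point and the minima on both sides of it were optimised at B3LYP-D3(BJ)/def2-SVP; each further level is a single point on those structures. As a convention, what follows is electronic energy at B3LYP-D3(BJ)/def2-SVP in the gas phase wherever nothing else is named, with each barrier counted from the complex of the two partners.

How high is the climb at the level of the optimisation itself? For this step the calculation gives a barrier of 9.3 kcal/mol in electronic energy above the complex of the two partners at B3LYP-D3(BJ)/def2-SVP in the gas phase. What do the other levels give on the same structures? Taking away the dispersion term and keeping the basis set leaves a barrier of 11.5 kcal/mol in electronic energy above the complex of the two partners at B3LYP/def2-SVP//B3LYP-D3(BJ)/def2-SVP in the gas phase. With the other small basis set, again with the dispersion term absent, the computed value is a barrier of 11.5 kcal/mol in electronic energy above the complex of the two partners at B3LYP/6-31G(d)//B3LYP-D3(BJ)/def2-SVP in the gas phase. With the dispersion term back in place, the result is a barrier of 9.2 kcal/mol in electronic energy above the complex of the two partners at B3LYP-D3(BJ)/6-31G(d)//B3LYP-D3(BJ)/def2-SVP in the gas phase. The last level in the series yields a barrier of 9.3 kcal/mol in electronic energy above the complex of the two partners at PBE0-D3(BJ)/def2-TZVP//B3LYP-D3(BJ)/def2-SVP in the gas phase.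

What of the energy between the two ends of the path? The geometry's own level finds a reaction energy in electronic energy between the minima at the two ends of the path at B3LYP-D3(BJ)/def2-SVP in the gas phase that comes to -58.0 kcal/mol. The last level of the series has a reaction energy in electronic energy between the minima at the two ends of the path at PBE0-D3(BJ)/def2-TZVP//B3LYP-D3(BJ)/def2-SVP in the gas phase that comes to -62.2 kcal/mol.

Now the shifts against the geometry's own level, in the same order. For the dispersion term, at B3LYP-D3(BJ)/def2-SVP, in electronic energy, the D3(BJ) dispersion term lowers the barrier, counted from the complex of the two partners, by 2.3 kcal/mol. Next, going from B3LYP-D3(BJ)/def2-SVP to B3LYP/6-31G(d)//B3LYP-D3(BJ)/def2-SVP, in electronic energy in the gas phase, raises the barrier, counted from the complex of the two partners, by 2.2 kcal/mol. Then, going from B3LYP-D3(BJ)/def2-SVP to B3LYP-D3(BJ)/6-31G(d)//B3LYP-D3(BJ)/def2-SVP, in electronic energy in the gas phase, moves the barrier, counted from the complex of the two partners, by 0.0 kcal/mol, which counts as about the same. Finally, going from B3LYP-D3(BJ)/def2-SVP to PBE0-D3(BJ)/def2-TZVP//B3LYP-D3(BJ)/def2-SVP, in electronic energy in the gas phase, moves the barrier, counted from the complex of the two partners, by 0.0 kcal/mol, which counts as about the same. Outside that comparison, ωB97M-V/def2-TZVP, which benchmarks usually find more accurate, gives this step a reaction energy of -59.0 kcal/mol on the same geometries.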